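We start with what the forecaster could see and what it could not. It could see neither an energy nor a length from the calculation. Its material was the drawing and the list of bonds that change. Here is that drawing: `C1CC1[NH2+:8][BH3-:3].C/[N:7]=[CH:1]/CC(F)(F)F>>C1CC1[NH:8][BH2:3].C[NH:7][CH2:1]CC(F)(F)F`.

As drawn, from left to right, this step is a transfer of two hydrogens from an amine borane to an imine.

For the board, partner A is `[BH3-:3][NH2+:8]C1CC1`, which bears H8, B3, H3 and N8, and partner B is `C/[N:7]=[CH:1]/CC(F)(F)F`, which bears C1 and N7. In partner A, N8 carries H8 and the cyclopropyl group, and B3 carries H3. In partner B, N7 carries the methyl group, and C1 is bonded to the carbon that holds the trifluoromethyl group. H8 must move from N8 to N7, and H3 must move from B3 to C1.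

The forecaster reasoned that the trifluoromethyl group would pull electron density from C1 by induction. That pull should make C1 a better acceptor for H3 and should ease the barrier. The forecaster thought that the cyclopropyl group would make H8 more acidic and would make H3 slightly less willing to leave. The methyl group should make N7 a slightly better acceptor for H8. These mild effects would leave the barrier somewhat below that of an unactivated imine. The forecaster reasoned that boron would release H3 readily and that a polarized C1 would want it. It pictured B3-H3 stretched and H3-C1 unfinished. H8 would sit between the two nitrogens. The forecaster judged that this balance of bonds would put the transition state in the middle of the path.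

Now we turn to the calculation, and we fix one convention for what comes: unless the sentence names something else, read every energy as electronic energy at PBE0-D3(BJ)/def2-TZVP on geometries from B3LYP-D3(BJ)/def2-SVP in the gas phase and every barrier as measured from the separated molecules. The saddle point has a single imaginary frequency of 1295i cm-1. Its climb first appears as a 5.1 kcal/mol barrier above the separated molecules, in electronic energy at B3LYP-D3(BJ)/def2-SVP in the gas phase. The second figure for the same climb is a 7.6 kcal/mol barrier above the separated molecules, in electronic energy at PBE0-D3(BJ)/def2-TZVP//B3LYP-D3(BJ)/def2-SVP in the gas phase. The blind forecast of 22.0 kcal/mol for the barrier in electronic energy above the separated molecules at PBE0-D3(BJ)/def2-TZVP//B3LYP-D3(BJ)/def2-SVP in the gas phase turned out 14.4 kcal/mol too high.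

Let us look at the cost of reshaping the partners: the electronic distortion energy of partner B at B3LYP-D3(BJ)/def2-SVP in the gas phase, 12.0 kcal/mol, is smaller than that of partner A, 28.2 kcal/mol. Against it stands an electronic interaction energy of -35.2 kcal/mol between the two distorted partners at the transition state at B3LYP-D3(BJ)/def2-SVP in the gas phase. For the step as a whole we have a -27.5 kcal/mol reaction energy between the separate, relaxed molecules of the two sides, in electronic energy at PBE0-D3(BJ)/def2-TZVP//B3LYP-D3(BJ)/def2-SVP in the gas phase.

We go to the atoms now, and we begin at boron, with B3-H3 measuring 1.23 Å at the reactant end of the path and B3-H3 measuring 1.36 Å at the transition state. The forecast of 1.40 Å for B3-H3 turned out 0.04 Å too long, which counts as a hit. On the carbon side we find H3-C1 measuring 1.11 Å at the product end of the path, and back at the saddle point we have H3-C1 measuring 1.53 Å at the transition state. The forecast of 1.50 Å for H3-C1 turned out 0.03 Å too short, which counts as a hit. For H8 between the two nitrogens, the optimised structure has H8-N8 measuring 1.24 Å and H8-N7 measuring 1.34 Å. What moves in the imaginary mode? H8-N7 makes up 43% of the stretching of the four forming and breaking bonds in the imaginary mode, and H8-N8 makes up 41% of the stretching of the four forming and breaking bonds in the imaginary mode.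

Next come the bond orders and charges, where bond orders are Wiberg bond orders in the IAO basis and charges are IAO charges, at B3LYP-D3(BJ)/def2-SVP. At boron we write down B3 with a charge of -0.36 e at the reactant end of the path and B3 with a charge of -0.23 e at the transition state. Its departing partner has H3 with a charge of -0.05 e at the reactant end of the path and H3 with a charge of 0.02 e at the transition state. For the pair on partner A, the bond order of H8-N8 at the transition state, 0.50, is smaller than that of B3-H3, 0.60. At the atoms of partner B, the bond order of H8-N7 at the transition state, 0.40, is larger than that of H3-C1, 0.33. Along the path the bonds change in one stage. How far along are they at the saddle point? On average the four forming and breaking bonds stand at 38% of their change in bond order at the transition state. H8-N7, H3-C1, H8-N8 and B3-H3 are about equally far along at the transition state. The blind forecast that the transition state would be central does not hold: this is an early transition state.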